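`[CH:3]#[N+:2][NH-:4].c1ccc(C[C:8]#[CH:7])nc1`

Two bonds have to be made in this step, C3-C8 and N4-C7, and the drawing is `[CH:3]#[N+:2][NH-:4].c1ccc(C[C:8]#[CH:7])nc1>>c1ccc(C[c:8]2[cH:3][n:2][nH:4][cH:7]2)nc1`. No bond is drawn as broken outright. C3-N2 and C8-C7 stay in place, but each is a triple bond on the left and a ring bond on the right.

I start by reading the two partners, as I would for any coupling I planned. One partner, `[CH:3]#[N+:2][NH-:4]`, is a short chain of three heavy atoms. C3 carries one hydrogen and a triple bond to N2, N2 carries the formal plus charge, and N4 carries one hydrogen and the formal minus charge. The other partner, `c1ccc(C[C:8]#[CH:7])nc1`, is a terminal alkyne. C7 is the end carbon with its hydrogen, and C8 holds the methylene group that leads to a pyridine ring, joined at the carbon beside the ring nitrogen.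

C3 has to bond to C8 and N4 to C7, so a ring closes through C3, N2, N4, C7 and C8. The drawn product, `c1ccc(C[c:8]2[cH:3][n:2][nH:4][cH:7]2)nc1`, has a five-membered ring with two neighbouring nitrogens, and the pyridine ring comes along untouched. The methylene group stays on C8, and N4 keeps its hydrogen.

The step drawn here, read from left to right, is a 1,3-dipolar cycloaddition of a nitrile imine to an alkyne.

What I want from the calculation is the height of the climb and the place of the transition state on the path. For the numbers, energies are given in electronic energy at B3LYP-D3(BJ)/def2-SVP in the gas phase and a barrier is counted from the complex of the two partners, unless something else is named. For the bonds, by bond order is meant the Wiberg bond order in the IAO basis, by charge the IAO charge.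

The atoms to watch are the pairs C3 with C8 and N4 with C7. In the calculation, at 1% of the stretch of the path in which the bonds change, the electronic energy at B3LYP-D3(BJ)/def2-SVP in the gas phase is 11.0 kcal/mol above the complex of the two partners, with C3-C8 at 2.59 Å (bond order 0.07), N4-C7 at 2.63 Å (0.07).

Where does the transition state lie? The transition state lies at 21% of the stretch of the path in which the bonds change. How high does it stand? The calculation has a barrier that comes to 14.7 kcal/mol above the complex of the two partners, in electronic energy at B3LYP-D3(BJ)/def2-SVP in the gas phase. Beside it stands a barrier that comes to 15.0 kcal/mol above the complex of the two partners, in electronic energy at ωB97M-V/def2-TZVP//B3LYP-D3(BJ)/def2-SVP in the gas phase.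

How far have the two forming bonds come at that point? At the transition state the two forming bonds stand, on average, at 17% of their change in bond order; under 40% counts as early and over 60% as late, so it is early; the per cent of the stretch measures something else, the place on the way. The path runs in one stage.

Now back to the pairs C3 with C8 and N4 with C7. At 97% of the stretch of the path in which the bonds change, the electronic energy at B3LYP-D3(BJ)/def2-SVP in the gas phase is 88.1 kcal/mol below the complex of the two partners, with C3-C8 at 1.45 Å (bond order 1.23), N4-C7 at 1.48 Å (1.16).

The path goes on beyond the point at 97% of that stretch: the energy there is still 12.5 kcal/mol above the minimum at the product end of the path. The step has a reaction energy that comes to -100.6 kcal/mol between the minima at the two ends of the path, in electronic energy at B3LYP-D3(BJ)/def2-SVP in the gas phase.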